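`CS[C:5](=[S:4])[O:2][C:6](C)(C(C)C)[CH3:1]>>CS[C:5]([SH:4])=[O:2].CC(C)[C:6](C)=[CH2:1]`

`CS[C:5](=[S:4])[O:2][C:6](C)(C(C)=O)[CH3:1]>>CS[C:5]([SH:4])=[O:2].CC(=O)[C:6](C)=[CH2:1]`

The pair shown is made of two reactions of a single class: each time, from left to right as drawn, a Chugaev elimination.

Both reactions start from the same working end: a methyl xanthate in which C5 carries a methylthio group, is double-bonded to S4 and is single-bonded to O2. O2 is tied to the tertiary carbon C6, which also holds a methyl group and the methyl carbon C1 with its hydrogen H1. The left-hand side is that single molecule; the right-hand side is two molecules. One is the same in both reactions: a carbonyl compound with O2 double-bonded to C5 and the former H1 sitting on S4. The other is an alkene with C1 and C6 as its double-bond carbons. Reading across, H1-S4 is the new bond. H1-C1 and C6-O2 are lost. C1-C6 rises to a double bond, O2-C5 rises to a double bond, and C5-S4 drops to a single bond. The one change of group is on C6: the isopropyl member has an isopropyl group there, the acetyl member an acetyl group. On the left-hand side that group is bonded directly to C6, an atom whose bonds change. On the right-hand side it is bonded to the same atom, now a carbon of the alkene double bond.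

Lower means more negative or less positive, and a lower member is named only where the two differ by more than 1.0 kcal/mol; structures are not part of the comparison: reactants and products are the gas-phase ones in both media; only the medium changes; the reaction energies stay electronic and at B3LYP-D3(BJ)/def2-SVP; both reaction energies are defined alike: the difference between the separate, relaxed molecules of the two sides, with the left-hand side subtracted.

The reaction energies in the gas phase are 15.0 kcal/mol (the isopropyl member) and 12.1 kcal/mol (the acetyl member); the acetyl member's reaction energy is the lower of the two, by 2.9 kcal/mol.

The isopropyl member has a reaction energy of 13.2 kcal/mol in a conductor-like polarizable continuum model of acetonitrile, the acetyl member one of 11.1 kcal/mol: the acetyl member is lower in reaction energy by 2.1 kcal/mol.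

The difference, the acetyl member's reaction energy less the isopropyl member's, is what a formal exchange would cost or give: the acetyl member's reaction forwards together with the isopropyl member's backwards.

The shifts from the gas phase to the conductor-like model of acetonitrile are -1.8 kcal/mol (the isopropyl member) and -1.0 kcal/mol (the acetyl member); the difference reads -2.9 kcal/mol in the gas phase and -2.1 kcal/mol in the conductor-like model of acetonitrile and so changes by 0.8 kcal/mol.

For this class the count runs over 124 pairs, which draw on 141 reactions: the median shift of a reaction energy is 1.2 kcal/mol in size, the median change of a difference 0.6 kcal/mol; eight in ten differences change by 1.2 kcal/mol or less; of 96 pairs with a lower member in the gas phase, that member is still the lower in the conductor-like model of acetonitrile in 84, the other one in none, and the call is too close in 12; the pairs counted for the class include this pair.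

For one more pair from the class, the difference in the gas phase serves as the estimate in the conductor-like model of acetonitrile, to within 1.2 kcal/mol eight times out of ten; the lower member stays the lower in 84 of 96 pairs that can be ranked; single reaction energies are shifted at least twice as much, 1.2 kcal/mol against 0.6 kcal/mol in the median; what is measured is the change of medium, not the error of the continuum model.

In this pair the difference changes by 0.8 kcal/mol, within the rule's 1.2 kcal/mol; in the gas phase as in the conductor-like model of acetonitrile, the lower reaction energy belongs to the acetyl member.

How often such an estimate holds was counted on some computed cases of the class; for further cases it may hold less often.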